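`C/[N+:5]([CH2-:6])=[CH:4]/C.C[Se][CH:8]=[CH2:7]>>C[Se][C@H:8]1[CH2:6][N:5](C)[C@@H:4](C)[CH2:7]1`

`C/[N+:5]([CH2-:6])=[CH:4]/C.CO[CH:8]=[CH2:7]>>CO[C@@H:8]1[CH2:6][N:5](C)[C@H:4](C)[CH2:7]1`

The pair shown is made of two reactions of a single class: from left to right as drawn, a 1,3-dipolar cycloaddition of an azomethine ylide to an alkene each time.

One change between the two structures: a methylseleno group in the methylseleno member, a methoxy group in the methoxy member. Left-hand side of each reaction: two separate molecules, the azomethine ylide with the chain C4, N5, C6, and the alkene with C7 as its methylene end and C8 as its substituted end. Right-hand side of each: one molecule, a saturated five-membered ring running C4, N5, C6, C8, C7. New on the right in both members: C4-C7 and C6-C8. C4-N5 drops to a single bond, C7-C8 drops to a single bond, and the formal charges on N5 and C6 are gone. On the left the changed group sits directly on C8, one end of C7-C8; on the right it sits on the ring atom C8, one end of C6-C8.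

Lower means more negative or less positive, and a lower member is named only where the two differ by more than 1.0 kcal/mol; the reaction energies compared come from the single level B3LYP-D3(BJ)/def2-SVP, for the gas phase; a reaction energy is, for both members, the difference between the separate, relaxed molecules of the two sides, left-hand side subtracted from right-hand side; structures are not part of the comparison: reactants and products are those of B3LYP-D3(BJ)/def2-SVP, and so are the harmonic frequencies; free energy is meant at 298.15 K, with each molecule as an ideal gas at 1 atm; a product that is one molecule has less free motion than the two reactants had, and only the free energy counts that loss of entropy.

In electronic energy, -67.2 kcal/mol is computed as the reaction energy of the methylseleno member, -62.3 kcal/mol as that of the methoxy member: the methylseleno member is lower in reaction energy by 4.9 kcal/mol.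

Taken in free energy, the reaction energy is -47.6 kcal/mol in the methylseleno member's case and -43.4 kcal/mol in the methoxy member's; the difference comes to 4.2 kcal/mol, and the lower value belongs to the methylseleno member.

The methoxy member's reaction energy less the methylseleno member's equals the energy of an exchange on paper, in which the methoxy member's reaction runs forwards and the methylseleno member's backwards.

The step from electronic energy to free energy changes the reaction energy of the methylseleno member by +19.6 kcal/mol and that of the methoxy member by +18.9 kcal/mol; the difference was +4.9 kcal/mol and becomes +4.2 kcal/mol: a change of 0.7 kcal/mol.

From 354 reactions of this class 381 pairs were formed and counted: this change of the kind of energy shifts a reaction energy by 18.6 kcal/mol and the difference within a pair by 0.5 kcal/mol, median sizes; in eight pairs out of ten the difference changes by at most 1.0 kcal/mol; ranking is possible in electronic energy for 298 pairs: in free energy the ranking comes out the same in 278, opposite in none, too close to call in 20; that count includes this pair.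

If a further pair from the class is to be judged, estimate the difference in free energy by the one in electronic energy; eight times out of ten the two lie within 1.0 kcal/mol; the ranking is kept in 278 of 298 ranked pairs; single reaction energies are shifted at least twice as much, 18.6 kcal/mol against 0.5 kcal/mol in the median; agreement between the two settings is counted; the accuracy of the harmonic treatment is a separate matter.

Carried over unchanged, this pair's difference would be off by 0.7 kcal/mol, within the 1.0 kcal/mol allowed; the ranking is the same both times: the methylseleno member lies lower in electronic energy and in free energy.

How often such an estimate holds was counted on some computed cases of the class; for further cases it may hold less often.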